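How far does the barrier of this step move between two kinds of calculation on one set of geometries, and what do I allow for on a next step like it: `C=C1[CH-:6][C@@H:2](O)[N+:5]1=C>>C=C(/[CH:6]=[CH:2]/O)[N:5]=C`?

The bonds to name are C2-N5, which has to break, and C2-C6, which rises to a double bond. A carbon-nitrogen bond breaks and a carbon-carbon single bond becomes a double bond: this pattern the step shares with the other members of its class, steps that start from one molecule, all from a public data set, all recomputed alike. Membership goes by the changing bonds and by which of them share an atom, not by what else the molecule bears; the largest member has 10 non-hydrogen atoms.

The reactant is a four-membered ring of three carbons and one nitrogen. C2 is a ring carbon bearing one hydrogen and a hydroxyl group, and it is a stereocentre as drawn. It is bonded to N5 and to C6. N5 carries the formal positive charge and a double bond to a methylene group outside the ring. C6 carries the formal negative charge and one hydrogen. The fourth ring atom, an unlabelled carbon, joins C6 to N5 and bears a methylene end of its own by a double bond. The product is an open chain with no formal charges. New in it is the C2-C6 double bond, drawn trans, with the hydroxyl group on C2 opposite the unlabelled carbon on C6, while N5 now has an open end at the place where C2 stood.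

Geometries from B3LYP-D3(BJ)/def2-SVP; on them electronic energies in the gas phase, barriers from the minimum at the reactant end of the path. From B3LYP/def2-SVP to B3LYP-D3(BJ)/def2-SVP this step's barrier goes from 4.3 kcal/mol to 4.4 kcal/mol: by +0.1 kcal/mol. Eight of ten of the 87 steps of its class computed alike show a move between -0.1 kcal/mol and +0.5 kcal/mol, with a median of +0.2 kcal/mol: this step lies inside that span. A small median move, +0.2 kcal/mol: the allowance is what to mind; the barrier at B3LYP-D3(BJ)/def2-SVP of a next step computed alike is estimated by its barrier at B3LYP/def2-SVP with the class's median added, give or take 0.3 kcal/mol: of the steps counted, eight of ten or more bear that out. If nothing is added, this step's barrier at B3LYP/def2-SVP is 0.1 kcal/mol off the one at B3LYP-D3(BJ)/def2-SVP; the class's median added gives a sum of 4.5 kcal/mol, 0.1 kcal/mol away: within the allowance. The 87 steps counted include this step.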